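The groups on the reacting atoms can be read straight off the reaction as drawn: `COC(=O)[C:6]#[N+:9][N-:7]C.C[C:8](c1cccs1)=[O:1]>>COC(=O)[C:6]1=[N:9][N:7](C)[C@:8](C)(c2cccs2)[O:1]1`.

As drawn, from left to right, this step is a 1,3-dipolar cycloaddition of a nitrile imine to a carbonyl group.

In the nitrile imine, C6 carries a methyl ester group through the ester's carbonyl carbon and is triply bonded to N9, which bears the formal positive charge. N9 is singly bonded to N7, which bears the formal negative charge and a methyl group. The second molecule is a methyl ketone: its carbonyl carbon, C8, bears a methyl group and a thiophene ring, attached through the ring carbon next to sulfur, and is doubly bonded to O1. Two bonds form between the molecules. C6-O1 joins the ester-bearing carbon to the ketone's oxygen, and N7-C8 joins the methyl-bearing nitrogen to the ketone's carbon. O1-C8 drops to a single bond, and C6-N9 is drawn as a double bond in the product, which carries no formal charges. The product contains a new five-membered ring made up of one oxygen, two nitrogens and two carbons. C8 is now a stereocentre, drawn in one configuration, with O1, N7, the methyl group and the thiophene ring as its four substituents.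

B3LYP-D3(BJ)/def2-SVP, gas phase, for energies, geometries and harmonic frequencies alike; in this class two molecules meet at the saddle point, and both barriers count from the separated molecules. The zero-point energy is the vibrational energy left at absolute zero; the saddle point's share less the starting point's is added to the electronic barrier. The electronic barrier of this step, 4.1 kcal/mol, becomes 4.6 kcal/mol with zero-point energy: the correction amounts to +0.5 kcal/mol. The class is counted over 60 steps: their median correction is +1.3 kcal/mol, and four in five of them fall between +0.7 kcal/mol and +1.8 kcal/mol; the step told here lies under that range. Adding 1.3 kcal/mol to the electronic barrier of each of these steps gave the one with zero-point energy to within 0.6 kcal/mol in at least four cases in five: the margin to keep. 4.1 kcal/mol plus 1.3 kcal/mol makes 5.4 kcal/mol; computed: 4.6 kcal/mol; the gap, 0.8 kcal/mol, lies outside the margin.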